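In the reaction drawn as `O=[C:2]=[CH:4]Cl.FC(F)(F)c1cccc([CH:3]=[O:9])c1>>O=[C:2]1[C@H:4](Cl)[C@@H:3](c2cccc(C(F)(F)F)c2)[O:9]1`, a chlorine atom and a hydrogen sit on C4 of the ketene, and a hydrogen and a substituted benzene ring sit on C3 of the aldehyde. The step drawn here, read from left to right, is a [2+2] cycloaddition of a ketene with a carbonyl compound to a beta-lactone. The left side holds two molecules. The first, `O=[C:2]=[CH:4]Cl`, is chloroketene: its central carbon C2 is doubly bonded to C4 on one side and to an unlabelled oxygen on the other, with no further substituent. The second, `[O:9]=[CH:3]c1cccc(C(F)(F)F)c1`, is a benzaldehyde whose formyl group, with C3 doubly bonded to O9, stands meta to a trifluoromethyl group on the benzene ring. Neither reactant is drawn with a stereocentre. The right side holds one molecule, `O=[C:2]1[O:9][C@H:3](c2cccc(C(F)(F)F)c2)[C@H:4]1Cl`. This beta-lactone contains a four-membered ring of three carbons and one oxygen. Two bonds are new on the product side. C4-C3 forms between the carbon bearing chlorine and the carbon bearing the aryl ring, and C2-O9 forms between the central ketene carbon and the aldehyde oxygen. Of the double bonds drawn on the left, C4-C2 drops to a single bond, and C3-O9 drops to a single bond. The chlorine stands on the ring carbon next to the lactone carbonyl, and the aryl ring stands on the ring carbon bonded to O9. Each of C3 and C4 carries four different substituents in the product, which is drawn with a defined configuration at both centres. Reaction energies are differences between the separate, relaxed molecules of the two sides; only the level of the energy changes: the geometries are those of B3LYP-D3(BJ)/def2-SVP; all energies are electronic energies in the gas phase. This step's reaction energy is -33.0 kcal/mol at M06-2X/def2-TZVP and -34.8 kcal/mol at ωB97M-V/def2-TZVP; the shift is -1.8 kcal/mol. Within the class, over 383 counted steps, the shift has its median at -1.7 kcal/mol; -2.2 kcal/mol to -1.2 kcal/mol holds eight of ten; this step is among those counted and lies inside that span. With a further step of this class in hand, the class's rule gives its reaction energy at ωB97M-V/def2-TZVP as the one at M06-2X/def2-TZVP less 1.7 kcal/mol, give or take 0.5 kcal/mol, as far as that span reaches from the median; what the margin covers is the shift's spread among the counted steps, not the error of either level. For this step the rule yields -33.0 kcal/mol less 1.7 kcal/mol, that is -34.7 kcal/mol, against -34.8 kcal/mol at ωB97M-V/def2-TZVP; 0.1 kcal/mol apart, inside the margin.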